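`CO[C:2](=[CH2:8])[O:4][CH2:9][C:5]#[C:3]C1CCCC1>>CO[C:2]([CH2:8][C:3](C1CCCC1)=[C:5]=[CH2:9])=[O:4]`

`CO[C:2](=[CH2:8])[O:4][CH2:9][C:5]#[C:3]c1ccc(F)cc1>>CO[C:2]([CH2:8][C:3](c1ccc(F)cc1)=[C:5]=[CH2:9])=[O:4]`

As drawn, from left to right, either reaction is a propargyl Claisen-type [3,3]-sigmatropic rearrangement to an allene.

The working part of the molecule is the same in the cyclopentyl member and the 4-fluorophenyl member. C2 carries a methoxy group, O4 and a double bond to the methylene end C8. O4 is joined to the methylene C9, and C9 is joined to the alkyne C5-C3.

In both reactions C8-C3 forms and O4-C9 breaks, and the reacting atoms form a ring of six atoms: C8, C2, O4, C9, C5 and C3. As drawn, C2-O4 rises to a double bond, C8-C2 drops to a single bond, C9-C5 rises to a double bond, and C5-C3 goes from a triple bond to a double bond.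

One group differs between the two reactions, and it is the group on C3. The cyclopentyl member has a saturated carbon ring there, attached through one ring carbon. The 4-fluorophenyl member has a benzene ring there, with fluorine on the ring carbon opposite the point of attachment. Either group sits directly on a reacting atom, the carbon that takes the new bond from C8.

In each product, C2 is the carbonyl carbon of a methyl ester, with O4 as its carbonyl oxygen. C8 is a methylene link between C2 and C3, and C3, C5 and C9 make up the allene, with C9 as its methylene end.

The geometries come from B3LYP-D3(BJ)/def2-SVP for both levels; the zero of both barriers is the reactant at its lowest located minimum; the kind of energy and the medium stay the same throughout: electronic energy, in the gas phase; at 1.0 kcal/mol or less a gap counts as too close to call.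

The cyclopentyl member comes to a barrier of 22.0 kcal/mol at B3LYP-D3(BJ)/def2-SVP, the 4-fluorophenyl member to one of 20.7 kcal/mol; the 4-fluorophenyl member's is the lower by 1.3 kcal/mol.

At ωB97M-V/def2-TZVP, the cyclopentyl member has a barrier of 26.3 kcal/mol and the 4-fluorophenyl member one of 25.6 kcal/mol; at 0.7 kcal/mol apart the two are too close to call.

Between B3LYP-D3(BJ)/def2-SVP and ωB97M-V/def2-TZVP the two barriers move by +4.3 kcal/mol (the cyclopentyl member) and +4.9 kcal/mol (the 4-fluorophenyl member): the gap (the 4-fluorophenyl member's barrier less the cyclopentyl member's) goes from -1.3 kcal/mol to -0.7 kcal/mol and so moves by 0.6 kcal/mol.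

Across 100 counted pairs of 73 reactions in this class, 4.5 kcal/mol is the median size of a barrier's move and 0.3 kcal/mol that of a gap's; eight of ten gaps move by 1.2 kcal/mol or less; 77 of the pairs have a gap that is called at B3LYP-D3(BJ)/def2-SVP: at ωB97M-V/def2-TZVP the order is kept in 73 of these, turned round in none and too close to call in 4; this pair is among those counted.

With a further pair of the class in view, what the gap is at B3LYP-D3(BJ)/def2-SVP serves as the estimate at ωB97M-V/def2-TZVP, and eight of ten stay within 1.2 kcal/mol of that; against a gap's 0.3 kcal/mol, a barrier's own median move is 4.5 kcal/mol: twice as much or more; how true either level is lies outside these numbers.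

This pair's own move of the gap, 0.6 kcal/mol, lies within the 1.2 kcal/mol that covers eight cases of ten; and the order that is called at B3LYP-D3(BJ)/def2-SVP cannot be called at ωB97M-V/def2-TZVP.

How often such an estimate holds was counted on some computed cases of the class; for further cases it may hold less often.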